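`O=[C:3]=[C:6](F)F.CC[C:2]#[C:9]C1CC1`

The group on C9 is the single change between two alkynes: a cyclopropyl ring in `CC[C:2]#[C:9]C1CC1` and a 2-furyl ring in `CC[C:2]#[C:9]c1ccco1`. Everything else is shared, the ethyl group on C2 and the partner `O=C=C(F)F` included. The cyclopropyl reaction as drawn is `O=[C:3]=[C:6](F)F.CC[C:2]#[C:9]C1CC1>>CC[C:2]1=[C:9](C2CC2)[C:3](=O)[C:6]1(F)F`, and the 2-furyl reaction differs from it in the group alone. Two bonds form in the step: the carbonyl carbon C3 of the partner bonds to C9, and the difluorinated carbon C6 bonds to C2. The product in each case carries a four-membered ring. C9 gains a bond, and the varied group stands directly on it; C2, the other alkyne carbon, is its neighbour. What does this exchange do to the barrier? How far apart do the atoms of each new bond stand at the transition state, in each member? What charge does C9 carry there, and where does the step end?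

What follows is electronic energy at ωB97M-V/def2-TZVP on geometries from B3LYP-D3(BJ)/def2-SVP in the gas phase, with each barrier counted from the complex of the two partners, wherever nothing else is named. In the calculation, from the 2-furyl member to the cyclopropyl member the barrier in electronic energy above the complex of the two partners at ωB97M-V/def2-TZVP//B3LYP-D3(BJ)/def2-SVP in the gas phase goes down by 1.8 kcal/mol, from 8.7 kcal/mol to 6.9 kcal/mol. Bond orders are Wiberg bond orders in the IAO basis and charges are IAO charges, at B3LYP-D3(BJ)/def2-SVP.

The group stands on C9. The bond to ask about next is C3-C9. C3-C9 at the transition state of the 2-furyl member, 1.96 Å, is longer than that bond at the transition state of the cyclopropyl member, 1.87 Å. The remaining new bond, C6-C2, ends on the neighbour of C9. C6-C2 at the transition state of the cyclopropyl member, 2.72 Å, is shorter than that bond at the transition state of the 2-furyl member, 2.76 Å. Which of the two bonds has come further in each member? At the transition state of the 2-furyl member, C6-C2 is less advanced than C3-C9, and C3-C9 is further along than C6-C2 at the transition state of the cyclopropyl member. And where on the path does the saddle point lie? The transition state is early in both members.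

On C9 itself, the charge on C9 at the transition state of the cyclopropyl member, 0.00 e, is more positive than that at the transition state of the 2-furyl member, -0.03 e. The three other reacting carbons come next. The two members are about the same in the charge on C6, the charge on C3 and the charge on C2, all at the transition state. Where does each path end? Both end in the ring products, `CCC1=C(C2CC2)C(=O)C1(F)F` and `CCC1=C(c2ccco2)C(=O)C1(F)F`, and the reaction energy in electronic energy between the minima at the two ends of the path at ωB97M-V/def2-TZVP//B3LYP-D3(BJ)/def2-SVP in the gas phase for the cyclopropyl member, -71.7 kcal/mol, is higher than that for the 2-furyl member, -73.9 kcal/mol.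

A further pair of barrier values comes from the calculation. The 2-furyl member has a 7.2 kcal/mol barrier in electronic energy above the complex of the two partners at B3LYP-D3(BJ)/def2-SVP in the gas phase for the 2-furyl member. The cyclopropyl member has a 5.7 kcal/mol barrier in electronic energy above the complex of the two partners at B3LYP-D3(BJ)/def2-SVP in the gas phase for the cyclopropyl member.

Does the barrier go along with the C3-C9 distance at the transition state?

In this pair the lower barrier in electronic energy above the complex of the two partners at ωB97M-V/def2-TZVP//B3LYP-D3(BJ)/def2-SVP in the gas phase goes with the shorter C3-C9 distance at the transition state.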